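A forecaster had the structures of this step, the bonds that change, the level and the medium to go on, and no number of the calculation. The step as drawn is `CNC(=O)[c:2]1cc[c:1]([O:7][CH2:3]/[CH:6]=[CH:9]/C)[cH:8][cH:5]1>>CNC(=O)[C:2]1=[CH:5][C@@H:8]([C@@H:9](C)[CH:6]=[CH2:3])[C:1](=[O:7])C=C1`. As drawn, from left to right, this step is a Claisen-type [3,3]-sigmatropic rearrangement of an allyl vinyl or allyl aryl ether, sulfide or amine. In the reactant the ether oxygen O7 links the ring carbon C1 to C3, the methylene end of a four-carbon chain. The double bond of that chain joins C6 and C9, and C9 carries a methyl group. C8 is the ring carbon next to C1, C5 is the next ring carbon beyond C8, and C2, which bears the amide group, stands across the ring from C1. In the drawing C8-C9 forms and O7-C3 breaks. The electrons move around the chain and the ring as well: C1-O7 rises to a double bond, C3-C6 rises to a double bond and C5-C2 rises to a double bond. C8-C1 drops to a single bond, C6-C9 drops to a single bond and C8-C5 drops to a single bond. The product is a six-membered ring ketone with the new side chain on C8, and that chain ends in a vinyl group.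

The forecaster reasoned that two features should push the barrier up. The forecaster argued that the benzene ring must be given up on the way to the ring ketone. The forecaster expected the amide group on C2 to drain electron density from the ring, which would make C8 a poorer partner for C9. A boat arrangement should cost further energy through eclipsing between the two fragments, and the methyl group on C9 should add to that cost. The forecaster judged the barrier from these features. For the geometry, the forecaster pictured a fairly symmetric cyclic transition state. The forecaster expected the breaking O7-C3 bond to be stretched and the forming C8-C9 bond to be still long. The forecaster reasoned that bond breaking and bond making would be roughly balanced, and it concluded that the transition state would be central.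

Unless something else is named, an energy here is a free energy (harmonic, 1 M) at ωB97M-V/def2-TZVP on geometries from B3LYP-D3(BJ)/def2-SVP in the gas phase and a barrier is counted from the minimum at the reactant end of the path. One set of structures, the saddle point and the minima on both sides as optimised at B3LYP-D3(BJ)/def2-SVP, gives a barrier in free energy (harmonic, 1 M) above the minimum at the reactant end of the path in the gas phase of 35.0 kcal/mol at B3LYP-D3(BJ)/def2-SVP, 41.2 kcal/mol at M06-2X/6-311+G(d,p), 43.3 kcal/mol at ωB97X-D/def2-SVP, 41.6 kcal/mol at ωB97X-D/def2-TZVP and 42.0 kcal/mol at ωB97M-V/def2-TZVP. The blind forecast of 37.0 kcal/mol for the barrier in free energy (harmonic, 1 M) above the minimum at the reactant end of the path at ωB97M-V/def2-TZVP//B3LYP-D3(BJ)/def2-SVP in the gas phase lies 5.0 kcal/mol under the calculated value. The two ends of the path are separated by a reaction energy of 13.3 kcal/mol at ωB97M-V/def2-TZVP//B3LYP-D3(BJ)/def2-SVP in the gas phase, in free energy (harmonic, 1 M), between the minima at the two ends of the path. For acetonitrile, going from the gas phase to a conductor-like polarizable continuum model of acetonitrile at B3LYP-D3(BJ)/def2-SVP, in electronic energy, lowers the barrier, counted from the reactant at its lowest located minimum, by 2.4 kcal/mol, and going from the gas phase to the SMD (solvation model based on density) continuum model of acetonitrile at B3LYP-D3(BJ)/def2-SVP, in electronic energy, lowers the barrier, counted from the reactant at its lowest located minimum, by 1.2 kcal/mol. For toluene, going from the gas phase to a conductor-like polarizable continuum model of toluene at B3LYP-D3(BJ)/def2-SVP, in electronic energy, lowers the barrier, counted from the reactant at its lowest located minimum, by 1.3 kcal/mol, and going from the gas phase to the SMD (solvation model based on density) continuum model of toluene at B3LYP-D3(BJ)/def2-SVP, in electronic energy, moves the barrier, counted from the reactant at its lowest located minimum, by 0.2 kcal/mol: the two values count as about the same.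

The optimised saddle point is a boat: O7, C3, C6, C9, C8 and C1 lie roughly as in the boat form of cyclohexane. The ether bond starts with O7-C3 measuring 1.42 Å at the reactant end of the path, and the saddle point has O7-C3 measuring 2.38 Å at the transition state. The forecast of 2.00 Å for O7-C3 is 0.38 Å shorter than the calculated value. For the new carbon-carbon bond the path ends with C8-C9 measuring 1.58 Å at the product end of the path, and the saddle point has C8-C9 measuring 2.29 Å at the transition state. The forecast of 2.30 Å for C8-C9 is 0.01 Å longer than the calculated value and counts as a hit.

The charges are IAO charges and the bond orders are of Wiberg's kind, in the IAO basis, at B3LYP-D3(BJ)/def2-SVP. The saddle point carries a C8-C9 bond order of 0.33 at the transition state and an O7-C3 bond order of 0.16. Within the ring stand a C8-C1 bond order of 1.14, a C8-C5 bond order of 1.31 and a C5-C2 bond order of 1.49. The chain and the oxygen show a C3-C6 bond order of 1.64, a C6-C9 bond order of 1.33 and a C1-O7 bond order of 1.54. At the oxygen the calculation has a charge of -0.33 e on O7 at the reactant end of the path and a charge of -0.46 e on O7 at the transition state. Its former partner C3 has a charge of -0.04 e on C3 at the reactant end of the path and a charge of -0.18 e on C3 at the transition state. The path runs in one stage, and along the path O7-C3 changes before C8-C9. In numbers, O7-C3 stands at 83% of its change in bond order at the transition state, and C8-C9 stands at 36% of its change in bond order. Bond breaking thus runs ahead of bond making, and the two are less balanced than the forecaster expected. On average the two forming and breaking bonds stand at 60% of their change in bond order, and the calculation assigns a synchronicity of 0.60 at the transition state. As to the place of the saddle point on the path, the blind forecast that the transition state would be central holds: this is a central transition state.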